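`C/[C:7](=[CH:4]/[C:2](C1CCC1)=[O:1])[O:6][SiH3:9]`

Start with the groups on the reacting atoms, which you can read straight off the drawing. C7 carries a methyl group and O6, and O6 carries the silyl group, whose silicon is Si9. C2 carries a cyclobutyl group and the carbonyl oxygen O1. Between C2 and C7 stands C4, with one hydrogen.

The step as drawn is `C/[C:7](=[CH:4]/[C:2](C1CCC1)=[O:1])[O:6][SiH3:9]>>C[C:7](/[CH:4]=[C:2](/C1CCC1)[O:1][SiH3:9])=[O:6]`. As drawn, from left to right, this step is a 1,5-shift of a silyl group between the two oxygens of a silyl enol ether of a 1,3-dicarbonyl compound.

What are the two molecules? On the left, `C/[C:7](=[CH:4]/[C:2](=[O:1])C1CCC1)[O:6][SiH3:9]` has its ketone at C2 and its silyl enol ether oxygen on C7. On the right, `C[C:7](=[O:6])/[CH:4]=[C:2](\[O:1][SiH3:9])C1CCC1` has its ketone at C7 and its silyl enol ether oxygen on C2.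

Which bonds change? O1-Si9 forms and O6-Si9 breaks: Si9 passes from O6 to O1. C7-O6 rises to a double bond, and O1-C2 drops to a single bond. In the carbon chain, C2-C4 rises to a double bond, and C4-C7 drops to a single bond.

The barriers told here are electronic energies, all at B3LYP-D3(BJ)/def2-SVP; the structures are the gas-phase ones throughout, and a solvent model is laid on them in single-point calculations; the zero of every barrier is the reactant at its lowest located minimum. In a conductor-like polarizable continuum model of acetonitrile this step's barrier is 2.4 kcal/mol; in the SMD (solvation model based on density) continuum model of acetonitrile it is 2.2 kcal/mol, a shift of -0.2 kcal/mol with the change of model. Among the steps counted for the class, 171 in all, the shift of the barrier has -0.2 kcal/mol as its median and -0.3 kcal/mol to -0.2 kcal/mol as the span of eight in ten; this step is one of the counted; it lies at the upper edge of that span. When a further step of the class is taken up, the class's rule gives that step's barrier in the SMD model of acetonitrile as the one in the conductor-like model of acetonitrile less 0.2 kcal/mol, the margin being 0.1 kcal/mol (so far does the span reach from its median); such a margin leaves each model's own error aside. Put to this step, the rule gives 2.4 kcal/mol less 0.2 kcal/mol, or 2.2 kcal/mol: to the tenth the barrier computed in the SMD model of acetonitrile; had nothing been taken off, 0.2 kcal/mol would lie between the two.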